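Two bonds have to break in `CC(C)c1cccc(-[c:1]2[n:3][s:9][c:2](=O)[o:7]2)c1>>CC(C)c1cccc([C:1]#[N+:3][S-:9])c1.O=[C:2]=[O:7]`: C1-O7 and S9-C2. The five-membered ring of the reactant holds C1, N3, S9, C2 and O7, and C2 also carries the carbonyl oxygen. Cut those two bonds, and C2 leaves with O7 and the carbonyl oxygen, while the aryl group stays on C1, C1 stays bonded to N3, and N3 stays bonded to S9. The product side draws C1-N3 as a triple bond and C2-O7 as a double bond.

The step drawn here, read from left to right, is a loss of carbon dioxide from a 1,3,4-oxathiazol-2-one to a nitrile sulfide.

What has to be known about any barrier for this step? To begin with, where its geometries come from. The saddle point and the minima on both sides were optimised at B3LYP-D3(BJ)/def2-SVP, and every other level named below is a single point on those geometries. Two questions stay open. How high is the barrier at the geometry's own level, and how far does the number differ at each other level?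

Energies are given in electronic energy at B3LYP-D3(BJ)/def2-SVP in the gas phase, unless something else is named, and a barrier is counted from the reactant at its lowest located minimum. The calculation finds a 33.4 kcal/mol barrier in electronic energy above the reactant at its lowest located minimum at B3LYP-D3(BJ)/def2-SVP in the gas phase. What does the whole step cost, from the reactant to the two separate products? The step carries a reaction energy of 14.6 kcal/mol in electronic energy between the separate, relaxed molecules of the two sides at B3LYP-D3(BJ)/def2-SVP in the gas phase.

That is one level, and a sceptic asks for the next. What does M06-2X/6-311+G(d,p) make of these geometries? This single point yields a 37.6 kcal/mol barrier in electronic energy above the reactant at its lowest located minimum at M06-2X/6-311+G(d,p)//B3LYP-D3(BJ)/def2-SVP in the gas phase. For the two sides of the step it yields a reaction energy of 15.3 kcal/mol in electronic energy between the separate, relaxed molecules of the two sides at M06-2X/6-311+G(d,p)//B3LYP-D3(BJ)/def2-SVP in the gas phase. How far is that barrier from the one at the geometry's own level? Going from B3LYP-D3(BJ)/def2-SVP to M06-2X/6-311+G(d,p)//B3LYP-D3(BJ)/def2-SVP, in electronic energy in the gas phase, raises the barrier, counted from the reactant at its lowest located minimum, by 4.2 kcal/mol.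

Next comes ωB97X-D/def2-SVP, whose basis set is the one the geometries were optimised with. Its single point comes out with a 40.0 kcal/mol barrier in electronic energy above the reactant at its lowest located minimum at ωB97X-D/def2-SVP//B3LYP-D3(BJ)/def2-SVP in the gas phase. The two sides of the step stand at a reaction energy of 18.7 kcal/mol in electronic energy between the separate, relaxed molecules of the two sides at ωB97X-D/def2-SVP//B3LYP-D3(BJ)/def2-SVP in the gas phase. And the distance from the geometry's own level? Going from B3LYP-D3(BJ)/def2-SVP to ωB97X-D/def2-SVP//B3LYP-D3(BJ)/def2-SVP, in electronic energy in the gas phase, raises the barrier, counted from the reactant at its lowest located minimum, by 6.6 kcal/mol.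

One level remains to be checked, ωB97M-V/def2-TZVP. On the same saddle point the calculation arrives at a 40.8 kcal/mol barrier in electronic energy above the reactant at its lowest located minimum at ωB97M-V/def2-TZVP//B3LYP-D3(BJ)/def2-SVP in the gas phase. Reactant and separate products stand at a reaction energy of 21.8 kcal/mol in electronic energy between the separate, relaxed molecules of the two sides at ωB97M-V/def2-TZVP//B3LYP-D3(BJ)/def2-SVP in the gas phase. What is the shift this time? Going from B3LYP-D3(BJ)/def2-SVP to ωB97M-V/def2-TZVP//B3LYP-D3(BJ)/def2-SVP, in electronic energy in the gas phase, raises the barrier, counted from the reactant at its lowest located minimum, by 7.5 kcal/mol.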